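The structures of `c1ccc(s1)C(=O)Nc1ccc(cc1)N1C[C@@H](CC1)[N:5]1[C@H](C)CCC1.[CH3:1][Br:9]>>C[C@@H]1CCC[N@+:5]1([C@@H]1CCN(c2ccc(NC(=O)c3cccs3)cc2)C1)[CH3:1].[Br-:9]` place three carbon groups on N5: a ring methine carrying a methyl group, a ring methylene, and a methine of a second saturated ring. The nitrogen of that second ring bears a benzene ring with a thiophene carboxamide group. C1 bears three hydrogens and Br9. In the product, N5 carries four carbon groups and a formal positive charge, and bromide is an anion. N5-C1 forms and C1-Br9 breaks. The change drawn is an SN2 attack on an alkyl halide by a tertiary amine. How high is the barrier of this step? Is that height one number, or does it depend on the kind of energy and on the zero chosen?

The energies in this paragraph use the setting: gas-phase electronic energy, with barriers measured from the isolated molecules, where nothing else is named. A neural network potential named OrbMol v2 supplied the energies and coordinates. Bare electronic energy gives the plain answer: the step has a barrier that comes to 25.5 kcal/mol above the separate molecules, in electronic energy. The next kind of energy on hand is free energy, with its low modes treated after Grimme. That treatment places each vibration between an oscillator and a free rotor, closer to the rotor the softer the vibration. On that treatment this step has a barrier that comes to 39.2 kcal/mol above the isolated molecules, in free energy (low modes after Grimme, 1 atm and 298 K). The barrier measured from the separate molecules rises by 13.7 kcal/mol once free energy takes the place of electronic energy. The barrier is that of a single starting conformer.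

A second question concerns the zero. The substrate and the bromomethane may be taken as separated molecules, or as a pair in contact, which is a minimum of its own. On this second zero the step has a barrier that comes to 28.8 kcal/mol above the partners' complex, in electronic energy. The electronic barrier is 3.3 kcal/mol higher from the partners' complex than from the isolated molecules. In free energy the same saddle point carries a barrier that comes to 32.0 kcal/mol above the partners' complex, in free energy. The potential was fitted to ωB97M-V with def2-TZVPD.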